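`C[C:8](C)=[C:4]=O.C[C:5]#[C:9]C#N`

Two methyl groups sit on C8 of the ketene `C[C:8](C)=[C:4]=O`, and C8 is doubly bonded to C4, the carbon that carries the oxygen. The alkyne `C[C:5]#[C:9]C#N` has a methyl group on C5 and a cyano group on C9, with C5 and C9 joined by the triple bond. Drawn in full, the step is `C[C:8](C)=[C:4]=O.C[C:5]#[C:9]C#N>>C[C:8]1(C)[C:4](=O)[C:9](C#N)=[C:5]1C`. The step drawn here, read from left to right, is a [2+2] cycloaddition of a ketene with an alkyne to a cyclobutenone. Two bonds form: C8-C5 joins the carbon with the two methyl groups to the carbon with the one methyl group, and C4-C9 joins the oxygen-bearing carbon to the carbon with the cyano group. C8-C4 drops to a single bond. C9-C5, triple in the alkyne, is a double bond in the product. That product, `C[C:8]1(C)[C:4](=O)[C:9](C#N)=[C:5]1C`, is a four-membered ring of C8, C4, C9 and C5, with the carbonyl carbon C4 bonded to both C8 and C9. Barriers are told in electronic energy, at B3LYP-D3(BJ)/def2-SVP; the zero of every barrier is the separated molecules; nothing was optimised in a solvent model: the gas-phase geometries are kept, and the energy in such a model is computed on them as they are. This step has a barrier of 26.4 kcal/mol in the gas phase and one of 23.6 kcal/mol in a conductor-like polarizable continuum model of acetonitrile, a shift of -2.8 kcal/mol with the change of medium. Among the steps counted for the class, 80 in all, the barrier shifts by a median of -1.7 kcal/mol, in eight of ten steps by -3.2 kcal/mol to -0.4 kcal/mol; this step is one of the counted; it lies within that span. As for a further step of this class, the class's rule gives that step's barrier in the conductor-like model of acetonitrile as the one in the gas phase less 1.7 kcal/mol, in most cases within 1.5 kcal/mol, the span's greatest distance from the median; the margin tells how well the one medium's barrier can stand in for the other's, nothing on the continuum model's accuracy; the margin of this class is larger than half of its median shift (1.5 kcal/mol against 1.7 kcal/mol): in eight of ten counted steps the barrier shifts the same way, by -3.2 kcal/mol at one end and -0.4 kcal/mol at the other. Carried out on this step, the rule gives 26.4 kcal/mol less 1.7 kcal/mol, that is 24.7 kcal/mol; the calculation in the conductor-like model of acetonitrile gives 23.6 kcal/mol; the two lie 1.1 kcal/mol apart, inside the margin; the barrier in the gas phase, left as it is, lies 2.8 kcal/mol from the value computed in the conductor-like model of acetonitrile.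

How often such an estimate holds was counted on some computed cases of the class; for further cases it may hold less often.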